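The step as drawn is `CC(=O)O[C@@H:2]1[CH2:8][CH:7]=[N:4]1>>CC(=O)O/[CH:2]=[N:4]\[CH:7]=[CH2:8]`: C8-C2 breaks, C8-C7 rises to a double bond, N4-C2 rises to a double bond, and C7-N4 drops to a single bond. No new connection between atoms appears anywhere: C8-C2 is the one connection lost, and the other three bonds stay in place with a new order.

Start with the reactant. It is a four-membered ring of C2, C8, C7 and N4, and its one double bond is C7-N4. C2 carries a hydrogen and the acetate oxygen and is the stereocentre as drawn. C8 is a methylene between C2 and C7, and C7 carries one hydrogen.

Now cut the ring at C8-C2. What remains is an open chain, read in the order C2, N4, C7, C8. That chain has two double bonds, N4-C2 and C8-C7, with C7-N4 as the single bond between them.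

Electron bookkeeping for the step: four electrons sit in C8-C2 and the double bond of the ring, and four electrons sit in the two double bonds of the chain. So the count balances with nothing added or taken away.

No hydrogen moves. C8 stays a methylene, now at the open end of the chain, and C2 keeps its hydrogen and its acetate oxygen. The acetate group has the same bonds on both sides of the arrow. The stereocentre at C2 is gone in the product, and the drawing there has the acetate oxygen and C7 on the same side of the double bond between C2 and N4.

So the question for the calculation is how high the barrier of this ring opening stands.

Each number in a solvent rests on single points at the gas-phase geometries, in electronic energy at B3LYP-D3(BJ)/def2-SVP, and is set against the gas phase; the barrier is counted from the minimum at the reactant end of the path; up to 0.5 kcal/mol counts as about the same. For this ring opening the calculation gives a barrier of 39.4 kcal/mol in the gas phase. Acetonitrile raises the barrier by 0.9 kcal/mol in the conductor-like model and raises it by 1.9 kcal/mol in SMD. Toluene raises the barrier by 0.5 kcal/mol in the conductor-like model and raises it by 1.3 kcal/mol in SMD: the first counts as about the same as in the gas phase. Between the two solvents in the conductor-like model the barrier differs by 0.4 kcal/mol, which counts as about the same. Charges are IAO charges. The labelled atoms are C2, C8, C7 and N4, all of them in the ring of the reactant, and the bonds changing at them are C8-C2, which breaks, C8-C7 and N4-C2, which each rise to a double bond, and C7-N4, which drops to a single bond. Signs aside, the labelled atoms bear 0.15 e more charge at the transition state than at the reactant end of the path. Take 100 steps computed alike whose labelled atoms bear over 0.10 e more charge, signs aside, at the transition state: acetonitrile in the conductor-like model lowers the barrier in 64 of them, leaves it about the same in 20 and raises it in 16; this step is among the 16 with the higher barrier; in SMD acetonitrile raises this step's barrier.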